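Before any energy, what do the drawings themselves settle? The diene is `F/[CH:9]=[CH:2]/[CH:8]=[CH2:4]`: fluorine sits on its end carbon C9, and the other end, C4, is a methylene. The second molecule is `COC(OC)[CH:5]=[O:6]`: its carbonyl joins C5 to O6, and C5 also bears the dimethoxymethyl group. The two ends of the diene can meet the two ends of the carbonyl in two ways. On the ortho paths, C9-C5 forms and C4-O6 forms, as in `F/[CH:9]=[CH:2]/[CH:8]=[CH2:4].COC(OC)[CH:5]=[O:6]>>COC(OC)[C@H:5]1[C@@H:9](F)[CH:2]=[CH:8][CH2:4][O:6]1`. On the meta paths, C4-C5 forms and C9-O6 forms, as in `F/[CH:9]=[CH:2]/[CH:8]=[CH2:4].COC(OC)[CH:5]=[O:6]>>COC(OC)[C@@H:5]1[CH2:4][CH:8]=[CH:2][C@@H:9](F)[O:6]1`. In the ortho products C9 is bonded to C5; in the meta products C9 is bonded to O6, and fluorine and ring oxygen share one carbon. Either way C5-O6 drops to a single bond, C2-C8 rises to a double bond, and C9-C2 and C8-C4 drop to single bonds. Each of the two ways comes as an endo and an exo path, four in all, and at each transition state the reacting atoms form a ring of six atoms.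

What could be guessed from this alone? The forecaster reasoned that the fluorine on C9 would donate through its lone pairs and enlarge the frontier coefficient at C4. It reasoned that the best orbital match would join C4 to C5 and C9 to O6. The forecaster argued that fluorine and oxygen on one carbon would bring lone-pair stabilisation to the meta paths. The forecaster judged that joining C9 to the substituted C5 would burden both ortho paths. The forecaster reasoned that contact between the dimethoxymethyl group and the diene would bring each endo path below its exo partner. The barriers should then rise from endo meta through exo meta and endo ortho to exo ortho.

What follows is electronic energy at ωB97M-V/def2-TZVP on geometries from B3LYP-D3(BJ)/def2-SVP in the gas phase, with each barrier counted from the separated molecules, wherever nothing else is named. On the four barriers, the blind forecast that the barriers would rise in the order the endo meta path, the exo meta path, the endo ortho path and the exo ortho path holds as far as the calculation tells them apart: in rising order of the barrier in electronic energy above the separated molecules at ωB97M-V/def2-TZVP//B3LYP-D3(BJ)/def2-SVP in the gas phase: the endo meta path, 17.1 kcal/mol, and the exo meta path, 17.8 kcal/mol, about the same; the exo ortho path, 22.7 kcal/mol, and the endo ortho path, 23.5 kcal/mol, about the same.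

What separates the two meta paths? The barrier in electronic energy above the separated molecules at ωB97M-V/def2-TZVP//B3LYP-D3(BJ)/def2-SVP in the gas phase of the endo meta path and that of the exo meta path lie 0.7 kcal/mol apart, which counts as about the same. The endo meta path and the exo meta path lie too close to name a winner. The four barriers show a range of 6.4 kcal/mol between the lowest and the highest value of the barrier in electronic energy above the separated molecules at ωB97M-V/def2-TZVP//B3LYP-D3(BJ)/def2-SVP in the gas phase in the series.

By bond order is meant the Wiberg bond order in the IAO basis, by charge the IAO charge, at B3LYP-D3(BJ)/def2-SVP. How far have the new bonds come at each transition state? C4-C5 stands at 48% of its change in bond order at the transition state of the endo meta path, and C9-O6 stands at 24% of its change in bond order. At the transition state of the endo meta path, C4-C5 is further along than C9-O6. C4-C5 stands at 45% of its change in bond order at the transition state of the exo meta path, and C9-O6 stands at 29% of its change in bond order. C4-C5 is further along than C9-O6 at the transition state of the exo meta path. The ortho pair comes next. C9-C5 stands at 47% of its change in bond order at the transition state of the endo ortho path, and C4-O6 stands at 35% of its change in bond order. C9-C5 stands at 43% of its change in bond order at the transition state of the exo ortho path, and C4-O6 stands at 36% of its change in bond order.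

Where does each transition state sit along its path? The transition state of the endo meta path is early, and the transition state of the exo meta path is early. The transition state of the exo ortho path is early, and the transition state of the endo ortho path is central.

What of the charges on the reacting atoms? The meta paths show a charge of -0.29 e on C4 at the transition state of the endo meta path and a charge of -0.30 e on C4 at the transition state of the exo meta path. The ortho paths show a charge of -0.14 e on C4 at the transition state of the endo ortho path and a charge of -0.13 e on C4 at the transition state of the exo ortho path. The oxygen remains to be asked about. In rising order of the charge on O6 at the transition state: the endo meta path, -0.50 e; the exo meta path, -0.47 e; the endo ortho path, -0.44 e, and the exo ortho path, -0.42 e, about the same.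

Does the charge on O6 go along with the barrier here?

Among the four paths, in every pair that differs in both, the lower barrier in electronic energy above the separated molecules at ωB97M-V/def2-TZVP//B3LYP-D3(BJ)/def2-SVP in the gas phase goes with the more negative charge on O6 at the transition state.

Now the reaction energies. In rising order of the reaction energy in electronic energy between the separate, relaxed molecules of the two sides at ωB97M-V/def2-TZVP//B3LYP-D3(BJ)/def2-SVP in the gas phase: the exo meta path, -40.4 kcal/mol; the endo meta path, -37.3 kcal/mol; the endo ortho path, -31.4 kcal/mol; the exo ortho path, -29.2 kcal/mol.

Does the reaction energy go along with the barrier here?

Among the four paths, in every pair that differs in both, the lower barrier in electronic energy above the separated molecules at ωB97M-V/def2-TZVP//B3LYP-D3(BJ)/def2-SVP in the gas phase goes with the lower reaction energy between the separate, relaxed molecules of the two sides.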